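`N#CC[C:6]1=[CH:4][C@H:2](c2ccccc2)[O:9][C:8](=O)[CH2:5]1`

What becomes of the bonds C5-C8, C2-O9, C5-C6, C4-C2, O9-C8 and C6-C4 in `N#CC[C:6]1=[CH:4][C@H:2](c2ccccc2)[O:9][C:8](=O)[CH2:5]1>>N#CC[C:6](/[CH:4]=[CH:2]/c1ccccc1)=[CH2:5].O=[C:8]=[O:9]`, and what barrier does the step have?

The step drawn here, read from left to right, is a retro-hetero-Diels-Alder loss of carbon dioxide from a 3,6-dihydro-2-pyranone to a diene.

The reactant `N#CC[C:6]1=[CH:4][C@H:2](c2ccccc2)[O:9][C:8](=O)[CH2:5]1` is a six-membered ring of five carbons and one oxygen, and the six bonds named in the question are the six bonds of that ring. Read round the ring, the atoms run C6, C4, C2, O9, C8, C5. C6 and C4 share the ring's double bond. Outside the ring, C6 bears a cyanomethyl group, and C4 bears one hydrogen. C2 is a stereocentre that holds one hydrogen, a phenyl group and the ring oxygen O9. O9 links C2 to C8, the carbonyl carbon of the ring ester, and C8 bears the unlabelled carbonyl oxygen. C5 is a methylene group between C8 and C6.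

Two bonds break: C5-C8 and C2-O9. The ring is cut in two places, and C8 leaves with O9 and the carbonyl oxygen. O9-C8 rises to a double bond, which gives carbon dioxide, `O=C=O`. In the remaining chain of four carbons, C5-C6 rises to a double bond, C4-C2 rises to a double bond, and C6-C4 drops to a single bond. The open-chain diene `[CH2:5]=[C:6](/[CH:4]=[CH:2]/c1ccccc1)CC#N` has a methylene end at C5, keeps the cyanomethyl group on C6, and has one hydrogen and the phenyl group on C2, now no longer a stereocentre, with the phenyl group drawn trans to C6 across C4-C2.

Barriers from the reactant at its lowest located minimum, in electronic energy, in the gas phase, on geometries optimised at B3LYP-D3(BJ)/def2-SVP.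

Between B3LYP-D3(BJ)/def2-SVP and B3LYP-D3(BJ)/def2-TZVP this step's barrier moves by -4.2 kcal/mol: from 30.4 kcal/mol to 26.2 kcal/mol.

That move has a median of -2.9 kcal/mol in its class (476 steps computed alike) and runs from -3.5 kcal/mol to -2.3 kcal/mol in eight of ten: this step lies under the lower end of that span.

Add the class's median to a barrier at B3LYP-D3(BJ)/def2-SVP: in eight of ten or more of these steps the sum lay within 0.6 kcal/mol of the barrier at B3LYP-D3(BJ)/def2-TZVP; on a next step of the class allow for as much.

For this step the sum is 27.5 kcal/mol and the barrier at B3LYP-D3(BJ)/def2-TZVP 26.2 kcal/mol: 1.3 kcal/mol apart, outside the allowance. With the geometries unchanged, a better level, ωB97M-V/def2-TZVP, gives this step a barrier of 37.5 kcal/mol.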